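The reactant `C[Se@](=O)C1(C2CC2)CCC1` is built on a four-membered carbon ring, and one ring carbon carries a cyclopropyl group and a selenium atom that bears a methyl group and a doubly bonded oxygen. With labels, the reaction reads `C[Se@:5](=[O:1])[C:2]1(C2CC2)CC[CH2:9]1>>C[Se:5][OH:1].C1CC1[C:2]1=[CH:9]CC1`. Here C2 bears Se5, O1 sits on Se5, and the ring methylene C9 next to C2 bears H9. The H9-O1 bond forms in the same step in which H9-C9 and C2-Se5 break, and C9-C2 rises to a double bond. The products are `C[Se]O` and `C1=C(C2CC2)CC1`.

The step drawn here, read from left to right, is a selenoxide syn elimination.

From the structures, the ring would be expected to hold the C9 hydrogens near eclipse with the selenium on C2. The forecaster reasoned that the carbon-selenium bond at this tertiary centre would be weak. It also argued that the cyclopropyl group would stabilise partial positive charge on C2. Partly broken bonds in a constrained cyclic transition state should still keep a barrier in place. For the overall energy, the forecaster judged that a carbon-carbon pi bond, the H9-O1 bond and a selenium-oxygen single bond would repay the lost selenium-oxygen double bond and carbon-selenium bond. It expected the cyclopropyl-conjugated alkene and the two separate molecules to leave the step releasing energy.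

Unless something else is named, barriers are counted from the reactant at its lowest located minimum and given in electronic energy, in the gas phase, at ωB97M-V/def2-TZVP//B3LYP-D3(BJ)/def2-SVP. The calculation finds a barrier that comes to 28.7 kcal/mol in electronic energy above the reactant at its lowest located minimum at ωB97M-V/def2-TZVP//B3LYP-D3(BJ)/def2-SVP in the gas phase. The blind forecast of 22.0 kcal/mol for the barrier in electronic energy above the reactant at its lowest located minimum at ωB97M-V/def2-TZVP//B3LYP-D3(BJ)/def2-SVP in the gas phase came out 6.7 kcal/mol too low.

The same saddle point can be quoted in other kinds of energy. Next comes a barrier that comes to 24.8 kcal/mol in electronic energy with zero-point energy above the reactant at its lowest located minimum at ωB97M-V/def2-TZVP//B3LYP-D3(BJ)/def2-SVP in the gas phase. Enthalpy gives a barrier that comes to 24.8 kcal/mol in enthalpy above the reactant at its lowest located minimum at ωB97M-V/def2-TZVP//B3LYP-D3(BJ)/def2-SVP in the gas phase.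

The free energy of activation is the difference in free energy between the saddle point and the starting minimum. The harmonic treatment yields a barrier that comes to 24.3 kcal/mol in free energy (harmonic, 1 atm) above the reactant at its lowest located minimum at ωB97M-V/def2-TZVP//B3LYP-D3(BJ)/def2-SVP in the gas phase. Its companion at the other standard state is a barrier that comes to 24.3 kcal/mol in free energy (harmonic, 1 M) above the reactant at its lowest located minimum at ωB97M-V/def2-TZVP//B3LYP-D3(BJ)/def2-SVP in the gas phase. With the low modes treated apart, the figure is a barrier that comes to 24.6 kcal/mol in free energy (low modes after Grimme, 1 atm) above the reactant at its lowest located minimum at ωB97M-V/def2-TZVP//B3LYP-D3(BJ)/def2-SVP in the gas phase. The corresponding entry at the other standard state is a barrier that comes to 24.6 kcal/mol in free energy (low modes after Grimme, 1 M) above the reactant at its lowest located minimum at ωB97M-V/def2-TZVP//B3LYP-D3(BJ)/def2-SVP in the gas phase.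

The count may also begin elsewhere, at the end of the path itself. From that zero the calculation reports a barrier that comes to 25.7 kcal/mol in electronic energy above the minimum at the reactant end of the path at ωB97M-V/def2-TZVP//B3LYP-D3(BJ)/def2-SVP in the gas phase.

The step ends with a reaction energy of -2.1 kcal/mol in electronic energy between the minima at the two ends of the path at ωB97M-V/def2-TZVP//B3LYP-D3(BJ)/def2-SVP in the gas phase. The geometry method gives a reaction energy of -5.6 kcal/mol in electronic energy between the minima at the two ends of the path at B3LYP-D3(BJ)/def2-SVP in the gas phase. Full separation brings a reaction energy of 7.2 kcal/mol in electronic energy between the separate, relaxed molecules of the two sides at ωB97M-V/def2-TZVP//B3LYP-D3(BJ)/def2-SVP in the gas phase. On the energy of the whole reaction, the blind forecast of -10.0 kcal/mol for the reaction energy in electronic energy between the separate, relaxed molecules of the two sides at ωB97M-V/def2-TZVP//B3LYP-D3(BJ)/def2-SVP in the gas phase came out 17.2 kcal/mol too low.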